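The bonds to make and break stand in `C/[N:3]=[CH:9]/[CH:5]=[C:4](/c1ccc(C#N)cc1)[CH3:2]>>C[NH:3]/[CH:9]=[CH:5]\[C:4](c1ccc(C#N)cc1)=[CH2:2]`: H2-N3 forms and H2-C2 breaks. I read the left side. C2 is a methyl carbon on C4. C4 also carries an aryl ring with a cyano group on it. N3 is the imine nitrogen, with its own methyl group, and it is double-bonded to C9. So H2 travels from carbon to nitrogen along the chain C2, C4, C5, C9, N3. I check the right side next. C2-C4 rises to a double bond. C5-C9 rises to a double bond. C4-C5 drops to a single bond. C9-N3 drops to a single bond. As drawn, from left to right, this step is a [1,5] sigmatropic shift of hydrogen from a methyl group, cis to the imine carbon and facing the lone pair of nitrogen, to the nitrogen of a 1-azadiene, giving a dienamine.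

Now I ask what the word barrier means for this one saddle point. How high is it? From where do I count? How far does it move between levels of theory? What does a continuum solvent do to it? I leave these open and take them in turn.

I need an energy now, and with it a convention: unless the sentence names something else, read every energy as electronic energy at ωB97M-V/def2-TZVP on geometries from B3LYP-D3(BJ)/def2-SVP in the gas phase and every barrier as measured from the reactant at its lowest located minimum. For the height, the calculation reaches a barrier of 29.4 kcal/mol in electronic energy above the reactant at its lowest located minimum at ωB97M-V/def2-TZVP//B3LYP-D3(BJ)/def2-SVP in the gas phase.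

Now the starting point. The path has a minimum of its own at the reactant end, and that is a second place to start. From that zero comes a barrier of 27.7 kcal/mol in electronic energy above the minimum at the reactant end of the path at ωB97M-V/def2-TZVP//B3LYP-D3(BJ)/def2-SVP in the gas phase.

Next I change the level and keep the geometries. Across four levels, the barrier in electronic energy above the reactant at its lowest located minimum in the gas phase, always with the saddle point and the minima on both sides as optimised at B3LYP-D3(BJ)/def2-SVP, comes to 25.2 kcal/mol at B3LYP-D3(BJ)/def2-SVP, 27.8 kcal/mol at B3LYP-D3(BJ)/def2-TZVP, 23.3 kcal/mol at PBE0-D3(BJ)/def2-SVP and 29.4 kcal/mol at ωB97M-V/def2-TZVP. I keep the functional and change the basis set, and set against B3LYP-D3(BJ)/def2-SVP, B3LYP-D3(BJ)/def2-TZVP//B3LYP-D3(BJ)/def2-SVP raises the barrier, counted from the reactant at its lowest located minimum, by 2.6 kcal/mol; both barriers are in electronic energy in the gas phase. I keep the basis set and change the functional, and set against B3LYP-D3(BJ)/def2-SVP, PBE0-D3(BJ)/def2-SVP//B3LYP-D3(BJ)/def2-SVP lowers the barrier, counted from the reactant at its lowest located minimum, by 1.9 kcal/mol; both barriers are in electronic energy in the gas phase.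

Last come the continuum models, two for each of two solvents, and I take one solvent at a time. Going from the gas phase to a conductor-like polarizable continuum model of acetonitrile at B3LYP-D3(BJ)/def2-SVP, in electronic energy, raises the barrier, counted from the reactant at its lowest located minimum, by 1.7 kcal/mol; going from the gas phase to the SMD (solvation model based on density) continuum model of acetonitrile at B3LYP-D3(BJ)/def2-SVP, in electronic energy, raises the barrier, counted from the reactant at its lowest located minimum, by 1.6 kcal/mol. Now the other solvent. Going from the gas phase to a conductor-like polarizable continuum model of toluene at B3LYP-D3(BJ)/def2-SVP, in electronic energy, moves the barrier, counted from the reactant at its lowest located minimum, by 0.9 kcal/mol: the two values count as about the same; going from the gas phase to the SMD (solvation model based on density) continuum model of toluene at B3LYP-D3(BJ)/def2-SVP, in electronic energy, moves the barrier, counted from the reactant at its lowest located minimum, by 0.4 kcal/mol: the two values count as about the same.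

Where does the step lead? I have the dienamine on the right, with the former H2 on N3. The step has a reaction energy of 2.2 kcal/mol in electronic energy between the minima at the two ends of the path at B3LYP-D3(BJ)/def2-SVP in the gas phase. The step also has a reaction energy of 1.8 kcal/mol in electronic energy between the minima at the two ends of the path at ωB97M-V/def2-TZVP//B3LYP-D3(BJ)/def2-SVP in the gas phase.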